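Let us start with what you can read off the drawing of `C[C:5](C[C:4](C)(O)[CH:1]=O)=[CH2:3]`. C4 is a carbon with four different neighbours: a methyl group, a hydroxyl group, the aldehyde carbon C1, and a methylene group that leads on to C5. C5 in turn carries a methyl group and is double-bonded to the terminal methylene carbon C3. So the aldehyde and the alkene belong to one chain, with C4 and one methylene between them.

Now look at the product, `C[C:5]1([CH2:3][CH:1]=O)C[C:4]1(C)O`. What has happened to the aldehyde group? It has left C4 and sits on C3. In bonds: C4-C1 breaks, C1-C3 forms, C4-C5 forms, and C5-C3 drops to a single bond. C4, the methylene and C5 are now joined in a three-membered ring as drawn, and the hydroxyl group stays on C4.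

Which atoms take part in the change? C1, C3, C4 and C5, and at the saddle point these reacting atoms form a ring of four atoms. The saddle point and the minima on both sides of it were optimised at B3LYP-D3(BJ)/def2-SVP; every other level is a single point on those geometries.

That leaves you with questions. How high is the barrier of this step? Does the number depend on the level you ask? A convention comes before any energy: unless something else is named, an energy here is an electronic energy at B3LYP-D3(BJ)/def2-SVP in the gas phase, and a barrier is counted from the minimum at the reactant end of the path.

As for the height of this step, on the geometries optimised at B3LYP-D3(BJ)/def2-SVP, the saddle point's and those of the minima on both sides, the barrier in electronic energy above the minimum at the reactant end of the path in the gas phase comes to 58.3 kcal/mol at B3LYP-D3(BJ)/def2-SVP, 63.0 kcal/mol at M06-2X/def2-TZVP and 63.0 kcal/mol at ωB97M-V/def2-TZVP.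

And how do the two ends of the path compare in energy? At the geometry's own level you find a 0.2 kcal/mol reaction energy in electronic energy between the minima at the two ends of the path at B3LYP-D3(BJ)/def2-SVP in the gas phase. The next level returns a -0.1 kcal/mol reaction energy in electronic energy between the minima at the two ends of the path at M06-2X/def2-TZVP//B3LYP-D3(BJ)/def2-SVP in the gas phase. The third one yields a 1.1 kcal/mol reaction energy in electronic energy between the minima at the two ends of the path at ωB97M-V/def2-TZVP//B3LYP-D3(BJ)/def2-SVP in the gas phase.

Now the shifts of the barrier against the geometry's own level, in the same order. In electronic energy in the gas phase, the change from B3LYP-D3(BJ)/def2-SVP to M06-2X/def2-TZVP//B3LYP-D3(BJ)/def2-SVP raises the barrier, counted from the minimum at the reactant end of the path, by 4.7 kcal/mol. In electronic energy in the gas phase, the change from B3LYP-D3(BJ)/def2-SVP to ωB97M-V/def2-TZVP//B3LYP-D3(BJ)/def2-SVP raises the barrier, counted from the minimum at the reactant end of the path, by 4.8 kcal/mol.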